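`C[SiH:1](C)[C@H:7]1[CH:4]=[CH:8][CH:6]=[C:5]1c1ncco1`

Si1-C4 forms and Si1-C7 breaks in the step `C[SiH:1](C)[C@H:7]1[CH:4]=[CH:8][CH:6]=[C:5]1c1ncco1>>C[SiH:1](C)[C@@H:4]1[CH:7]=[C:5](c2ncco2)[CH:6]=[CH:8]1`. The step drawn here, read from left to right, is a [1,5]-sigmatropic shift of a silyl group around a cyclopentadiene ring. The dimethylsilyl group stands on C7 of a five-membered carbon ring. C7 has C5 as its neighbour on one side and C4 on the other, and the oxazole ring stands on C5. The reactant carries its ring double bonds at C4-C8 and C6-C5. On the way to the product, C7-C5 rises to a double bond and C8-C6 rises to a double bond, while C4-C8 drops to a single bond and C6-C5 drops to a single bond. The silicon atom thus passes between two adjacent ring carbons, and the oxazole ring stays on C5.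

How high is the saddle point of this shift? How far does the figure depend on the kind of energy quoted, and on the place where the count begins?

Throughout, the level is ωB97M-V/def2-TZVP//B3LYP-D3(BJ)/def2-SVP in the gas phase and the energies are given in electronic energy, unless something else is named; a barrier is counted from the reactant at its lowest located minimum. The calculation gives a barrier in electronic energy above the reactant at its lowest located minimum at ωB97M-V/def2-TZVP//B3LYP-D3(BJ)/def2-SVP in the gas phase that comes to 12.7 kcal/mol. With the zero-point term included, the step has a barrier in electronic energy with zero-point energy above the reactant at its lowest located minimum at ωB97M-V/def2-TZVP//B3LYP-D3(BJ)/def2-SVP in the gas phase that comes to 12.4 kcal/mol. The next kind brings a barrier in enthalpy above the reactant at its lowest located minimum at ωB97M-V/def2-TZVP//B3LYP-D3(BJ)/def2-SVP in the gas phase that comes to 12.0 kcal/mol. For the harmonic treatment of the vibrations, the computed shift carries a barrier in free energy (harmonic, 1 atm) above the reactant at its lowest located minimum at ωB97M-V/def2-TZVP//B3LYP-D3(BJ)/def2-SVP in the gas phase that comes to 13.1 kcal/mol. The energies of the geometry optimisation offer a second view: going from electronic energy to free energy (harmonic, 1 atm) at B3LYP-D3(BJ)/def2-SVP in the gas phase moves the barrier, counted from the reactant at its lowest located minimum, by 0.5 kcal/mol, which counts as about the same. Treating the low modes after Grimme gives a barrier in free energy (low modes after Grimme, 1 atm) above the reactant at its lowest located minimum at ωB97M-V/def2-TZVP//B3LYP-D3(BJ)/def2-SVP in the gas phase that comes to 13.0 kcal/mol.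

The standard state of a free energy for a dissolved species is the fixed concentration at which every species is taken to stand when that free energy is quoted. On this concentration scale, the harmonic treatment has a barrier in free energy (harmonic, 1 M) above the reactant at its lowest located minimum at ωB97M-V/def2-TZVP//B3LYP-D3(BJ)/def2-SVP in the gas phase that comes to 13.1 kcal/mol. The low-mode treatment on the same scale has a barrier in free energy (low modes after Grimme, 1 M) above the reactant at its lowest located minimum at ωB97M-V/def2-TZVP//B3LYP-D3(BJ)/def2-SVP in the gas phase that comes to 13.0 kcal/mol.

All of these counts begin at the lowest minimum of the reactant. The path of the step begins at a minimum of its own, which offers a second zero. Counted from that end of the path, the shift has a barrier in electronic energy above the minimum at the reactant end of the path at ωB97M-V/def2-TZVP//B3LYP-D3(BJ)/def2-SVP in the gas phase that comes to 11.5 kcal/mol.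

Where does the step lead? The functional of the geometry gives a reaction energy in electronic energy between the minima at the two ends of the path at B3LYP-D3(BJ)/def2-SVP in the gas phase that comes to 2.8 kcal/mol. The step has a reaction energy in electronic energy between the minima at the two ends of the path at ωB97M-V/def2-TZVP//B3LYP-D3(BJ)/def2-SVP in the gas phase that comes to 1.0 kcal/mol.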